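`N[CH:1](N)[NH2:4].N=C=[C:5]=[NH:3]`

Let us start from the bonds. Two bonds to hydrogen have to go: C1-H1 breaks and N4-H4 breaks. Two have to come: C5-H1 forms and N3-H4 forms. We write the whole step on the board as `N[CH:1](N)[NH2:4].N=C=[C:5]=[NH:3]>>N[C:1](N)=[NH:4].N=C=[CH:5][NH2:3]`.

The molecule that gives up both hydrogens is `N[CH:1](N)[NH2:4]`, a carbon bearing three amino groups and H1. The molecule that takes them up is `N=C=[C:5]=[NH:3]`, a chain of four atoms joined by three double bonds in a row. H1 travels from carbon to carbon, H4 from nitrogen to nitrogen. Once both are gone, C1-N4 rises to a double bond, which leaves `N=C(N)N`. On the other side C5-N3 drops to a single bond, and we have `N=C=CN`.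

Now we trace the reacting atoms round: C1, H1, C5, N3, H4, N4, and back to C1. At the saddle point these form a ring of six atoms.

The geometries come from B3LYP-D3(BJ)/def2-SVP: the saddle point and the minima on both sides were optimised there, and the other levels are single points on those structures. What do we want to know? How high is the barrier at the geometry's own level? By how much does that number move when we change the level? And does the reaction energy move along with it?

Our convention for the board: energies are given in electronic energy at B3LYP-D3(BJ)/def2-SVP in the gas phase, unless something else is named, and a barrier is counted from the separated molecules.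

For the climb to the saddle point the calculation gives a barrier of 14.4 kcal/mol in electronic energy above the separated molecules at B3LYP-D3(BJ)/def2-SVP in the gas phase. For the step as a whole it gives a reaction energy of -32.8 kcal/mol in electronic energy between the separate, relaxed molecules of the two sides at B3LYP-D3(BJ)/def2-SVP in the gas phase.

We go on to the second level on our board. There the calculation gives a barrier of 23.8 kcal/mol in electronic energy above the separated molecules at M06-2X/def2-TZVP//B3LYP-D3(BJ)/def2-SVP in the gas phase. Set against the geometry's own level, in electronic energy in the gas phase, the change from B3LYP-D3(BJ)/def2-SVP to M06-2X/def2-TZVP//B3LYP-D3(BJ)/def2-SVP raises the barrier, counted from the separated molecules, by 9.4 kcal/mol. For the two sides of the step it gives a reaction energy of -34.9 kcal/mol in electronic energy between the separate, relaxed molecules of the two sides at M06-2X/def2-TZVP//B3LYP-D3(BJ)/def2-SVP in the gas phase.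

Then the third level. Here the calculation gives a barrier of 24.5 kcal/mol in electronic energy above the separated molecules at ωB97M-V/def2-TZVP//B3LYP-D3(BJ)/def2-SVP in the gas phase, and for the two sides a reaction energy of -34.8 kcal/mol in electronic energy between the separate, relaxed molecules of the two sides at ωB97M-V/def2-TZVP//B3LYP-D3(BJ)/def2-SVP in the gas phase. Against our starting point, in electronic energy in the gas phase, the change from B3LYP-D3(BJ)/def2-SVP to ωB97M-V/def2-TZVP//B3LYP-D3(BJ)/def2-SVP raises the barrier, counted from the separated molecules, by 10.1 kcal/mol.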